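`C[C:2]1=[C:8](C(=O)C(F)(F)F)[C:5](=[O:10])[C:7](=[O:6])[N:4]1C`

Two bonds have to break here, N4-C7 and C7-C5, and both sit on the same ring atom, C7: `C[C:2]1=[C:8](C(=O)C(F)(F)F)[C:5](=[O:10])[C:7](=[O:6])[N:4]1C>>C/[C:2]([C:8](C(=O)C(F)(F)F)=[C:5]=[O:10])=[N:4]\C.[C-:7]#[O+:6]`.

The step drawn here, read from left to right, is a loss of carbon monoxide from a pyrrole-2,3-dione to an imidoylketene.

Reactant first. It is a five-membered ring of N4, C2, C8, C5 and C7. N4 carries a methyl group and is joined to C2 and C7. C2 carries the other methyl group and is double-bonded to C8. C8 carries a trifluoroacetyl group and is singly bonded to C5. C5 and C7 are neighbouring carbonyl carbons: C5 bears O10 as a ketone, and C7 bears O6 as the amide carbonyl on N4.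

Note for later: C7 is the atom lost from the ring. Cutting N4-C7 and C7-C5 takes it away with O6 attached, as carbon monoxide, `[C-:7]#[O+:6]`. In that molecule C7-O6 rises to a triple bond, with a formal negative charge on C7 and a formal positive charge on O6.

The other product, `C/[N:4]=[C:2](\C)[C:8](=[C:5]=[O:10])C(=O)C(F)(F)F`, has no ring, just an open chain of N4, C2, C8 and C5. What is new in it: N4-C2 rises to a double bond, giving an imine with a methyl group on each of its two atoms. C8-C2 drops to a single bond. C5-C8 rises to a double bond, and C5 now stands between C8 and O10 with a double bond to each, the ketene unit.

In this class one molecule passes through the saddle point; its barriers here are measured from the reactant at its lowest located minimum, at B3LYP-D3(BJ)/def2-SVP, on that level's own geometries and harmonic frequencies, the gas ideal at 1 atm, 298.15 K. A Gibbs free energy of activation adds to the electronic barrier the changes in zero-point energy, thermal enthalpy and, times minus the temperature, entropy. In electronic energy the barrier is 49.4 kcal/mol, in free energy 43.9 kcal/mol: this step's correction comes to -5.5 kcal/mol. Among 220 steps of this class the correction runs from -5.5 kcal/mol to -4.2 kcal/mol in four cases of five, with -4.9 kcal/mol as its median; the step told here lies at the lower end of that range. Taking 4.9 kcal/mol off the electronic barrier of each of these steps gave the one in free energy to within 0.7 kcal/mol in at least four cases in five: the margin to keep. The rule's answer for this step is 44.5 kcal/mol, the calculated barrier 43.9 kcal/mol; they part by 0.6 kcal/mol: inside the margin.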